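`C[C:4]#[N+:8][S-:3].c1csc([CH:9]=[O:6])c1`

On the nitrile sulfide a methyl group sits on C4, and on the aldehyde C9 carries a hydrogen and a thiophene ring, joined through the ring carbon next to the ring sulfur: `C[C:4]#[N+:8][S-:3].c1csc([CH:9]=[O:6])c1>>C[C:4]1=[N:8][S:3][O:6][C@@H:9]1c1cccs1`. The step drawn here, read from left to right, is a 1,3-dipolar cycloaddition of a nitrile sulfide to a carbonyl group. This way round is one of two ways in which these two partners could add; calculation alone does not settle which way such partners take in an experiment.

How are the two reacting units built? In the nitrile sulfide, C4 is triple-bonded to N8, which carries a formal positive charge, and N8 is bonded to S3, which carries a formal negative charge. In the aldehyde, C9 is double-bonded to O6.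

Which bonds change? Two bonds form: C4-C9 between the two carbons, and S3-O6 between the sulfur and the carbonyl oxygen. C9-O6 drops to a single bond. C4-N8, drawn triple in the reactant, is drawn double in the product.

What is new in the product? A five-membered ring is new, and the formal charges are gone. C9 is now a stereocentre bearing O6, C4, hydrogen and the thiophene ring; C4 bears the methyl group, C9 and a double bond to N8; S3 bears N8 and O6.

Geometries from B3LYP-D3(BJ)/def2-SVP; on them electronic energies in the gas phase, barriers from the separated molecules. This step's barrier reads 15.4 kcal/mol at B3LYP-D3(BJ)/def2-SVP and 18.3 kcal/mol at B3LYP-D3(BJ)/def2-TZVP, a move by +2.9 kcal/mol. The 52 steps of its class computed alike show +3.3 kcal/mol in the median for that change, eight of ten between +2.4 kcal/mol and +4.2 kcal/mol: this step lies inside that span. On a next step computed alike the B3LYP-D3(BJ)/def2-SVP barrier and the class's median together estimate the barrier that B3LYP-D3(BJ)/def2-TZVP would give, allowance 0.9 kcal/mol: eight of ten or more of the counted steps lay inside. Before anything is added, this step's two barriers stand 2.9 kcal/mol apart; adding the median gives 18.7 kcal/mol and leaves 0.4 kcal/mol: within the allowance. The 52 steps counted do not include this step.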